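Which bonds are made and broken in `CC[C@@:5]1(CC#N)[CH2:9][C:8](=O)[O:7]1>>CC[C:5](CC#N)=[CH2:9].O=[C:8]=[O:7]`, and which molecules stand on each side?

The step drawn here, read from left to right, is a loss of carbon dioxide from a beta-lactone ([2+2] cycloreversion to an alkene).

Two bonds have to break: C9-C8 and C5-O7. C9-C5 rises to a double bond, and O7-C8 rises to a double bond. No pair of atoms ends up bonded that was unbonded in the reactant.

The reactant holds a four-membered ring. Going round it, C5 is bonded to C9, C9 to C8, C8 to O7, and O7 back to C5. C8 is the carbonyl carbon of the ring ester, and it carries a doubly bonded oxygen outside the ring. C9 is a methylene carbon with two hydrogens. C5 carries an ethyl group and a cyanomethyl group, and it is the stereocentre of the reactant, drawn with a defined configuration.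

Two separate molecules stand on the product side. One is carbon dioxide, in which C8 holds O7 and the former carbonyl oxygen by double bonds. The other is an alkene that bears a cyano group: C9 is a terminal methylene group doubly bonded to C5, and C5 carries the ethyl and cyanomethyl groups. This alkene has no stereocentre.

A reaction energy is the difference between the separate, relaxed molecules of the two sides; the geometries come from B3LYP-D3(BJ)/def2-SVP and stay the same at both levels; the comparison is of electronic energies in the gas phase.

From B3LYP/def2-SVP to B3LYP-D3(BJ)/def2-SVP this step's reaction energy goes from -10.8 kcal/mol to -6.5 kcal/mol; that is a shift of +4.3 kcal/mol.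

Over 172 counted steps of this class, the median shift is +4.2 kcal/mol, with eight of ten between +3.4 kcal/mol and +4.8 kcal/mol; among those counted, this step lies inside that span.

For a further step in this class, the estimate of the reaction energy at B3LYP-D3(BJ)/def2-SVP is the value at B3LYP/def2-SVP plus 4.2 kcal/mol, allowing 0.8 kcal/mol, as far as that span reaches from the median; that margin is on the change of level alone.

Applied to this step, the rule turns -10.8 kcal/mol into -6.6 kcal/mol (plus 4.2 kcal/mol), where B3LYP-D3(BJ)/def2-SVP gives -6.5 kcal/mol; 0.1 kcal/mol apart, inside the margin.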